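`O=[N+]([O-])c1ccc(-c2ccc[c:5]([N+:9]#[C-:6])c2)cc1`

The bonds in question are C5-C6, to be made, and C5-N9, to be broken, in the reaction `O=[N+]([O-])c1ccc(-c2ccc[c:5]([N+:9]#[C-:6])c2)cc1>>O=[N+]([O-])c1ccc(-c2ccc[c:5]([C:6]#[N:9])c2)cc1`. The step drawn here, read from left to right, is a rearrangement of an isocyanide to a nitrile.

The reactant is a biaryl: two six-membered carbon rings joined by a single carbon-carbon bond. One ring carries a nitro group on the carbon para to that link, and no labelled atom lies in this ring. The nitro group is drawn with a positively charged nitrogen and a negatively charged oxygen. The other ring carries the isocyano group on C5, which stands meta to the link. Each of the two ring neighbours of C5 bears a hydrogen. Within the isocyano group, the ring carbon C5 is bonded to N9, and N9 is joined by a triple bond to the terminal atom C6. As drawn, N9 bears a formal positive charge and C6 a formal negative charge, and C6 has no other neighbour. The molecule as a whole is neutral.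

In the product, the new bond joins C5 to C6, C6 keeps its triple bond to N9, and N9 is now the terminal atom. The formal charges on these two atoms are gone. The nitro group, the link between the rings and the hydrogens of both rings are drawn alike on the two sides of the reaction.

Counted from the reactant at its lowest located minimum; in this class one molecule passes through the saddle point; all at B3LYP-D3(BJ)/def2-SVP in the gas phase, the geometries and harmonic frequencies too. The energy that vibrations keep at absolute zero, the zero-point energy, differs between starting point and saddle point: that difference is added. This reaction's barrier: 42.2 kcal/mol in electronic energy, 40.5 kcal/mol with zero-point energy; the correction is -1.7 kcal/mol. 192 reactions of the class are counted: their median correction is -1.6 kcal/mol, and four of five run from -1.8 kcal/mol to -1.6 kcal/mol. Taking 1.6 kcal/mol off the electronic barrier of each of these reactions gave the one with zero-point energy to within 0.2 kcal/mol in at least four cases in five: the margin to keep. Here: 40.6 kcal/mol with the median correction, 40.5 kcal/mol by the calculation: 0.1 kcal/mol apart, inside the margin.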